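The first thought on seeing `[CH2:5]=[CH:9][CH:7]=[CH2:1].FC(F)[CH:6]=[O:8]>>FC(F)[C@@H:6]1[CH2:5][CH:9]=[CH:7][CH2:1][O:8]1` goes to the difluoromethyl group on C6. As drawn, from left to right, this step is a hetero-Diels-Alder reaction of a diene with a heterodienophile. Partner A is `[CH2:5]=[CH:9][CH:7]=[CH2:1]`, which bears C1, C5, C7 and C9, and partner B is `[O:8]=[CH:6]C(F)F`, which bears C6 and O8. Two bonds form, C5-C6 and C1-O8, and a ring of six atoms closes. C9-C7 rises to a double bond, while C5-C9, C7-C1 and C6-O8 each drop to a single bond.

The forecaster reasoned that the difluoromethyl group would pull electron density from the carbonyl group. It reasoned that the empty pi orbital of that group would sit lower in energy and that C6 would be markedly electrophilic. The filled pi system of the diene was expected to supply the electrons. The main orbital contact should then run from the terminal carbon C5 into C6. The forecaster concluded that the two forming bonds would be quite uneven at the transition state. C5-C6 was expected to be the more advanced of the two. C1-O8 should trail it, because the oxygen end of the carbonyl group would be the poorer acceptor and C1 would not be especially nucleophilic toward it. For the barrier, the forecaster thought that an unactivated diene with a simple aldehyde would be a fairly demanding case. It reasoned that the group on C6 would lower the acceptor orbital considerably and that the exothermic character of the step would ease the climb. The barrier should therefore sit beneath that of the unactivated pair. The forecaster pictured a central transition state, roughly midway along the reaction coordinate. Bond formation would have clearly begun there, and the ring would still be loose.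

In the calculation, the path runs in one stage. At the saddle point the reacting atoms form a ring of six atoms, in the endo arrangement. The optimised structure has a C5-C6 distance of 2.03 Å at the transition state. The forecast of 2.06 Å for C5-C6 was 0.03 Å too long, which counts as a hit. The second new bond stands at a C1-O8 distance of 2.10 Å. The forecast of 2.32 Å for C1-O8 was 0.22 Å too long. The closed ring has a C5-C6 distance of 1.53 Å at the product end of the path and a C1-O8 distance of 1.41 Å.

For the question of how far each bond has come, bond orders are Wiberg bond orders in the IAO basis and charges are IAO charges, at B3LYP-D3(BJ)/def2-SVP. Among the new bonds, the bond order of C5-C6 at the transition state, 0.46, is larger than that of C1-O8, 0.32. The four-carbon chain of the diene shows a bond order of 1.40 for C9-C7 at the transition state, a bond order of 1.42 for C5-C9 and a bond order of 1.52 for C7-C1. The carbonyl group of partner B shows a bond order of 1.47 for C6-O8. Put as progress, C5-C6 has made 46% of its change in bond order, and C1-O8 has made 32% of its change in bond order. The two forming bonds have made 39% of their change in bond order on average. The blind forecast that the transition state would be central does not hold: this is an early transition state.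

Charge moves between the partners as well: partner A has given up 0.24 e of charge at the transition state, and partner B has taken up 0.24 e of charge at the transition state. At one end of the new carbon-oxygen bond, C1 starts with a charge of -0.29 e on C1 at the reactant end of the path and then carries a charge of -0.13 e on C1 at the transition state. At the other end, O8 starts with a charge of -0.35 e on O8 at the reactant end of the path and then carries a charge of -0.44 e on O8 at the transition state.

The energies remain. The setting, unless another is named: electronic energy, ωB97M-V/def2-TZVP//B3LYP-D3(BJ)/def2-SVP, the gas phase, with a barrier measured from the separated molecules. The frontier orbitals include the HOMO of partner A at -6.5 eV at B3LYP-D3(BJ)/def2-SVP and the LUMO of partner B at -1.9 eV at B3LYP-D3(BJ)/def2-SVP. Across the two partners, the gap from the HOMO of partner A to the LUMO of partner B at B3LYP-D3(BJ)/def2-SVP, 4.6 eV, is smaller than the gap from the HOMO of partner B to the LUMO of partner A at B3LYP-D3(BJ)/def2-SVP, 6.9 eV. Reshaping the partners for the saddle point has its price, and the electronic distortion energy of partner B at B3LYP-D3(BJ)/def2-SVP in the gas phase, 13.6 kcal/mol, is smaller than that of partner A, 23.9 kcal/mol. Against that price stands an electronic interaction energy of -23.6 kcal/mol between the two distorted partners at the transition state at B3LYP-D3(BJ)/def2-SVP in the gas phase. The step as a whole has a reaction energy that comes to -33.9 kcal/mol in electronic energy between the separate, relaxed molecules of the two sides at ωB97M-V/def2-TZVP//B3LYP-D3(BJ)/def2-SVP in the gas phase. For the climb, the calculation first offers a barrier of 13.8 kcal/mol in electronic energy above the separated molecules at B3LYP-D3(BJ)/def2-SVP in the gas phase. The second value for the climb is a barrier of 19.5 kcal/mol in electronic energy above the separated molecules at ωB97M-V/def2-TZVP//B3LYP-D3(BJ)/def2-SVP in the gas phase. The blind forecast of 18.5 kcal/mol for the barrier in electronic energy above the separated molecules at ωB97M-V/def2-TZVP//B3LYP-D3(BJ)/def2-SVP in the gas phase was 1.0 kcal/mol too low, which counts as a hit.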